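How high is the barrier of the step `[CH2:8]=[CH:9][C:3](C)([O:2][c:4]1[cH:10][c:7]2c(cc1C(C)(C)C)c(c(c(o2)=O)Cc1cnc(NC(=O)Nc2cc(C)c(C)cc2)cc1)C)C>>C[C:3](=[CH:9][CH2:8][C@@H:10]1[c:7]2oc(=O)c(c(C)c2C=C(C(C)(C)C)[C:4]1=[O:2])Cc1cnc(cc1)NC(=O)Nc1ccc(C)c(C)c1)C`, and how long are the bonds C8-C10 and C3-O2 at its transition state?

The forecaster saw only the structures, the bonds that change, the level, the medium and what was asked, and it saw no number of the calculation. The structures themselves give this much. In the reactant, O2 links the ring carbon C4 to C3, and C3 carries two methyl groups and the vinyl group of C9 and C8. C10 is a ring carbon bearing hydrogen, bonded to C4 and C7, and C7 bears the oxygen of the fused ring. The ring carbon on the other side of C4 bears a tert-butyl group. In the product, C8-C10 is a new bond and C3-O2 is lost. O2 is a carbonyl oxygen on C4, the C8-C9 double bond has become single, and C9 and C3 share a double bond.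

As drawn, the step is the Claisen rearrangement of an allyl aryl ether.

The forecaster reasoned that the two methyl groups on C3 would weaken the breaking bond. It reasoned that a tertiary allylic C3 should carry positive charge and radical character well. It expected this to lower the barrier. It thought the tert-butyl group next to the ether oxygen should lower the barrier slightly too. It argued that the ring oxygen on C7 would help C8 attack C10. It expected the loss of the benzene ring to cost energy. The forecaster pictured a transition state with much cleavage of C3-O2 and an only partly formed C8-C10 contact. It expected some phenoxide and allyl cation character there. The forecaster guessed one number for the barrier and one for each length. It expected C8-C10 to be the longer of the two because of that dissociative character.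

The origin of the energies and coordinates is the neural network potential OrbMol v2. Counting starts at the path's first minimum, in gas-phase electronic energy.

For this step the calculation shows a barrier that comes to 34.7 kcal/mol. The blind forecast of 29.0 kcal/mol for the barrier lies 5.7 kcal/mol under the calculated value. The step as drawn carries a reaction energy that comes to 4.1 kcal/mol between the path's two minima. The barrier rests on a single starting conformer.

Now the bonds. The Wiberg bond orders come from GFN2-xTB. The two bonds that form and break carry C8-C10 with a bond order of 0.29 at the transition state and C3-O2 with a bond order of 0.25. On the ring side come C4-C10 with a bond order of 1.21, C10-C7 with a bond order of 1.25 and O2-C4 with a bond order of 1.46. On the chain side come C9-C3 with a bond order of 1.39 and C8-C9 with a bond order of 1.52.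

For the breaking bond the optimised structures have C3-O2 at 1.45 Å at the reactant end and C3-O2 at 2.17 Å at the saddle. The guess of 2.35 Å for C3-O2 is 0.18 Å longer than the calculated value. For the forming bond the product has C8-C10 at 1.56 Å at the end of the path, and the saddle point has C8-C10 at 2.24 Å at the transition state. The forecast of 2.55 Å for C8-C10 is 0.31 Å longer than the calculated value. The potential stands in for ωB97M-V/def2-TZVPD. To match DFT on steps of this kind, the energy of the saddle point was lowered by three tenths of a kcal/mol.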